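`O=[c:1]1[o:3][n:4][c:6](-[c:5]2ccccc2Br)[o:2]1`

What changes in this ring fragmentation when the group beside the migrating carbon is a trifluoromethyl group in place of a bromo group?

Both members start from a five-membered ring that runs C1, O3, N4, C6, O2 and back to C1. C1 carries a carbonyl oxygen, and C6 carries an aryl ring through C5: `O=c1onc(-c2ccccc2Br)o1` for the bromo member and `O=c1onc(-c2ccccc2C(F)(F)F)o1` for the trifluoromethyl member. Drawn with labels for the bromo member, the reaction is `O=[c:1]1[o:3][n:4][c:6](-[c:5]2ccccc2Br)[o:2]1>>O=[C:1]=[O:3].Brc1cccc[c:5]1[N:4]=[C:6]=[O:2]`. C5-N4 forms, and C5-C6, N4-O3 and C1-O2 break. C6-O2 rises to a double bond, as does O3-C1. One side of the ring leaves as carbon dioxide, and the other stays on the aryl ring, with N4 bonded to C5 and doubly bonded to C6.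

The one change lies on the aryl ring. The varied group stands on the ring carbon next to C5, an atom that gains one bond and loses another. The group itself is bonded to none of the reacting atoms.

Three questions are open. Does the barrier move, and in which direction? How do the two bonds at C5 stand at the transition state? Do the bonds further from the group, N4-O3 and C1-O2, respond at all?

Energies are given in electronic energy at ωB97M-V/def2-TZVP//B3LYP-D3(BJ)/def2-SVP in the gas phase, unless something else is named, and a barrier is counted from the reactant at its lowest located minimum. For this pair, going from the bromo member to the trifluoromethyl member raises the barrier in electronic energy above the reactant at its lowest located minimum at ωB97M-V/def2-TZVP//B3LYP-D3(BJ)/def2-SVP in the gas phase by 1.3 kcal/mol, from 41.2 kcal/mol to 42.5 kcal/mol.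

Each transition state now comes under inspection, bond by bond. The bond orders are of Wiberg's kind, in the IAO basis, at B3LYP-D3(BJ)/def2-SVP. The optimised saddle points show 2.14 Å for C5-N4 and 1.53 Å for C5-C6 and 1.93 Å for N4-O3 and 2.10 Å for C1-O2 at the transition state of the bromo member, and 2.15 Å for C5-N4 and 1.54 Å for C5-C6 and 1.91 Å for N4-O3 and 2.14 Å for C1-O2 at the transition state of the trifluoromethyl member.

The varied group stands beside C5. How do C5-C6 and C5-N4 stand relative to each other? At the transition state of the bromo member, C5-C6 and C5-N4 are about equally far along.

Then comes the bond that N4 gives up. How does N4-O3 stand against the two bonds at C5? At the transition state of the bromo member, C5-N4 is less advanced than N4-O3, and at the transition state of the bromo member, N4-O3 is further along than C5-C6. At the transition state of the trifluoromethyl member, N4-O3 is further along than C5-N4, and at the transition state of the trifluoromethyl member, N4-O3 is further along than C5-C6.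

The question then passes to C1-O2, the bond between the carbonyl carbon and O2. At the transition state of the bromo member, C5-N4 is less advanced than C1-O2, and C1-O2 is further along than C5-C6 at the transition state of the bromo member. C1-O2 is further along than C5-N4 at the transition state of the trifluoromethyl member, and at the transition state of the trifluoromethyl member, C5-C6 is less advanced than C1-O2.

Set side by side, the two members are about the same in the C5-N4 distance, the C5-C6 distance, the N4-O3 distance, the share of its change in bond order that C5-N4 has made, the share of its change in bond order that C5-C6 has made, the share of its change in bond order that N4-O3 has made and the share of its change in bond order that C1-O2 has made, all at the transition state. The remaining distance sets the two apart: C1-O2 at the transition state of the trifluoromethyl member, 2.14 Å, is longer than that bond at the transition state of the bromo member, 2.10 Å.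

Where on the path do the saddle points lie? The transition state is central in both members.

And where does the step end? The reaction energy in electronic energy between the separate, relaxed molecules of the two sides at ωB97M-V/def2-TZVP//B3LYP-D3(BJ)/def2-SVP in the gas phase for the bromo member, -43.3 kcal/mol, and that for the trifluoromethyl member, -42.6 kcal/mol, are about the same.

The calculation adds that the barrier in electronic energy above the reactant at its lowest located minimum at B3LYP-D3(BJ)/def2-SVP in the gas phase for the bromo member, 38.8 kcal/mol, and that for the trifluoromethyl member, 39.5 kcal/mol, are about the same.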